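Start with what you can read off the drawing: `Br[C:5]([CH:8]=[CH2:3])=[CH2:2].C/[N:7]=[CH:6]/c1ccoc1>>C[N:7]1[CH2:3][CH:8]=[C:5](Br)[CH2:2][C@H:6]1c1ccoc1`. What sits on the reacting atoms? In the first molecule, C2 and C3 are methylene ends; bromine stands on C5, right beside C2, and C8, beside C3, carries a hydrogen. In the second molecule, N7 bears a methyl group, and C6 bears a hydrogen and a furan ring. Which bonds must change? Two bonds form, C2-C6 and C3-N7. C2-C5, C8-C3 and C6-N7 each drop to a single bond, and C5-C8 rises to a double bond.

The step drawn here, read from left to right, is a hetero-Diels-Alder reaction of a diene with a heterodienophile.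

Its saddle point is endo, and there the reacting atoms form a ring of six atoms. That saddle point and the minima on both sides were optimised at B3LYP-D3(BJ)/def2-SVP; each further level in this lecture is a single point on those structures. Two questions now stand open for you. How high is the barrier? And how far does its number differ from level to level?

Unless the sentence names something else, read every energy as electronic energy at B3LYP-D3(BJ)/def2-SVP in the gas phase and every barrier as measured from the separated molecules. Take the barrier: the calculation gives a 15.1 kcal/mol barrier at B3LYP-D3(BJ)/def2-SVP in the gas phase, in electronic energy, above the separated molecules. Across the whole step, the two sides are separated by a reaction energy of -31.9 kcal/mol at B3LYP-D3(BJ)/def2-SVP in the gas phase, in electronic energy, between the separate, relaxed molecules of the two sides.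

What does B3LYP/def2-SVP make of those structures? Its answer for the saddle point is a 27.4 kcal/mol barrier at B3LYP/def2-SVP//B3LYP-D3(BJ)/def2-SVP in the gas phase, in electronic energy, above the separated molecules. For the step as a whole, you read a reaction energy of -23.0 kcal/mol at B3LYP/def2-SVP//B3LYP-D3(BJ)/def2-SVP in the gas phase, in electronic energy, between the separate, relaxed molecules of the two sides. Put as a shift, in electronic energy in the gas phase, the change from B3LYP-D3(BJ)/def2-SVP to B3LYP/def2-SVP//B3LYP-D3(BJ)/def2-SVP raises the barrier, counted from the separated molecules, by 12.3 kcal/mol.

Now take B3LYP/6-31G(d), on those structures again. Here you find a 28.6 kcal/mol barrier at B3LYP/6-31G(d)//B3LYP-D3(BJ)/def2-SVP in the gas phase, in electronic energy, above the separated molecules. Its counterpart for the whole step is a reaction energy of -22.3 kcal/mol at B3LYP/6-31G(d)//B3LYP-D3(BJ)/def2-SVP in the gas phase, in electronic energy, between the separate, relaxed molecules of the two sides. As a shift, in electronic energy in the gas phase, the change from B3LYP-D3(BJ)/def2-SVP to B3LYP/6-31G(d)//B3LYP-D3(BJ)/def2-SVP raises the barrier, counted from the separated molecules, by 13.5 kcal/mol.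

Turn next to PBE0-D3(BJ)/def2-SVP. What do you get there? The saddle point comes with a 13.0 kcal/mol barrier at PBE0-D3(BJ)/def2-SVP//B3LYP-D3(BJ)/def2-SVP in the gas phase, in electronic energy, above the separated molecules. The two sides are separated by a reaction energy of -41.8 kcal/mol at PBE0-D3(BJ)/def2-SVP//B3LYP-D3(BJ)/def2-SVP in the gas phase, in electronic energy, between the separate, relaxed molecules of the two sides. Once more as a shift, in electronic energy in the gas phase, the change from B3LYP-D3(BJ)/def2-SVP to PBE0-D3(BJ)/def2-SVP//B3LYP-D3(BJ)/def2-SVP lowers the barrier, counted from the separated molecules, by 2.1 kcal/mol.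

Which numbers belong to ωB97M-V/def2-TZVP? You read a 22.2 kcal/mol barrier at ωB97M-V/def2-TZVP//B3LYP-D3(BJ)/def2-SVP in the gas phase, in electronic energy, above the separated molecules for the saddle point. For the whole step, you have a reaction energy of -33.5 kcal/mol at ωB97M-V/def2-TZVP//B3LYP-D3(BJ)/def2-SVP in the gas phase, in electronic energy, between the separate, relaxed molecules of the two sides. And the shift: in electronic energy in the gas phase, the change from B3LYP-D3(BJ)/def2-SVP to ωB97M-V/def2-TZVP//B3LYP-D3(BJ)/def2-SVP raises the barrier, counted from the separated molecules, by 7.1 kcal/mol.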